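The trimethylsiloxy member: `CO[C:6]1=[C:4](O[Si](C)(C)C)[CH2:2][C:3](=O)[O:9][CH2:1]1>>CO[C:6]([C:4](O[Si](C)(C)C)=[CH2:2])=[CH2:1].O=[C:3]=[O:9]`. The trimethylsilyl member: `CO[C:6]1=[C:4]([Si](C)(C)C)[CH2:2][C:3](=O)[O:9][CH2:1]1>>CO[C:6]([C:4]([Si](C)(C)C)=[CH2:2])=[CH2:1].O=[C:3]=[O:9]`.

Taken from left to right as drawn, the one reaction is a retro-hetero-Diels-Alder loss of carbon dioxide from a 3,6-dihydro-2-pyranone to a diene and so is the other.

Same in both: the left-hand side is one molecule, a six-membered ring with one ring oxygen, and the right-hand side is two molecules. The ring runs C1, O9, C3, C2, C4, C6 and back to C1, with a double bond between C4 and C6, a carbonyl oxygen on C3 and a methoxy group on C6. On the right, C3, O9 and the carbonyl oxygen make up carbon dioxide, and the other molecule is an open-chain diene with C1 and C2 as its methylene ends. Both reactions lose C2-C3 and C1-O9, so the ring is gone. C2-C4, C6-C1 and O9-C3 each rise to a double bond, and C4-C6 drops to a single bond.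

The one change between the members is the group on C4: in the trimethylsiloxy member a trimethylsiloxy group, joined through its oxygen, and in the trimethylsilyl member a trimethylsilyl group, joined through its silicon. On the left it stands on C4, an atom whose bonds change, in the ring. On the right it stands on C4 again, now an inner diene carbon, bonded to C2 and C6.

The four reaction energies are electronic energies, computed for the gas phase; two reaction energies within 1.0 kcal/mol of each other are too close to call; otherwise the more negative one is named as the lower; either member's reaction energy is a difference between the separate, relaxed molecules of the two sides: right-hand side less left-hand side; the same structures, those optimised at B3LYP-D3(BJ)/def2-SVP, are used at both levels.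

The trimethylsiloxy member has a reaction energy of -7.4 kcal/mol at B3LYP/def2-SVP, the trimethylsilyl member one of -3.9 kcal/mol; the trimethylsiloxy member's reaction energy is the lower of the two, by 3.5 kcal/mol.

The reaction energies at B3LYP-D3(BJ)/def2-SVP are -2.1 kcal/mol (the trimethylsiloxy member) and 0.4 kcal/mol (the trimethylsilyl member): the trimethylsiloxy member is lower in reaction energy by 2.5 kcal/mol.

The difference, the trimethylsilyl member's reaction energy less the trimethylsiloxy member's, is itself a reaction energy: that of a formal exchange, the trimethylsilyl member's reaction run forwards and the trimethylsiloxy member's run backwards.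

Putting B3LYP-D3(BJ)/def2-SVP in place of B3LYP/def2-SVP shifts the trimethylsiloxy member's reaction energy by +5.3 kcal/mol and the trimethylsilyl member's by +4.3 kcal/mol: the difference goes from +3.5 kcal/mol to +2.5 kcal/mol, a change of 1.0 kcal/mol.

In this class, where 387 pairs of 306 reactions are counted, a reaction energy shifts by 4.5 kcal/mol in the median, a difference by 0.4 kcal/mol (sizes only); eight in ten differences change by 0.9 kcal/mol at most; a lower member is named at B3LYP/def2-SVP in 276 pairs; at B3LYP-D3(BJ)/def2-SVP that member stays lower in 258, gives way in none, and the call is too close in 18; this pair was itself counted.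

On a further pair from this class, the difference at B3LYP/def2-SVP serves as the estimate at B3LYP-D3(BJ)/def2-SVP, to within 0.9 kcal/mol eight times out of ten; of the 276 ranked pairs the ranking survives in 258; the 0.4 kcal/mol of a difference compares with 4.5 kcal/mol for a reaction energy on its own: at least double; the 0.9 kcal/mol reflects how the differences scatter, not how accurate either level is.

This pair's own difference changes by 1.0 kcal/mol between the two settings, outside the rule's 0.9 kcal/mol; the ranking is the same both times: the trimethylsiloxy member lies lower at B3LYP/def2-SVP and at B3LYP-D3(BJ)/def2-SVP.

How often such an estimate holds was counted on some computed cases of the class; for further cases it may hold less often.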